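`C=[C:7](C[C:1](O)=[O:5])[CH:4](O)[OH:2]`

Two hydroxyl groups and a hydrogen sit on C4, and O2-H2 belongs to one of those hydroxyl groups; next to C4 stands C7, an alkene carbon with a terminal methylene group, and C1 is the carbon of a carboxylic acid group, with a hydroxyl group and a double bond to O5: `C=[C:7](C[C:1](O)=[O:5])[CH:4](O)[OH:2]>>O[CH:4]=[O:2].C=[C:7]1C[C:1]1(O)[OH:5]`. What changes in this step is this: a carbon-carbon bond forms, a hydrogen-oxygen bond forms, a carbon-carbon bond breaks, a hydrogen-oxygen bond breaks, a carbon-oxygen single bond becomes a double bond and a carbon-oxygen double bond becomes a single bond; the class of this step holds steps that start from one molecule, taken from two public data sets and computed anew, that share one pattern of such changes with it. The sorting looks at the changing bonds and at which of them share an atom, at nothing beyond in the molecule; the members hold up to 10 non-hydrogen atoms. In the reactant `C=[C:7](C[C:1](=[O:5])O)[CH:4](O)[OH:2]`, a methylene carbon links C7 to C1, and C4 is attached to C7 by a single bond. H2 passes from O2 to O5: O2-H2 breaks and O5-H2 forms. C4-C7 breaks, and C4 departs with O2 and its other hydroxyl group. C4-O2 rises to a double bond, and C4 ends up as the carbon of formic acid, `[O:2]=[CH:4]O`. C1-C7 forms, and C1-O5 drops to a single bond. At the saddle point the reacting atoms C1, C7, C4, O2, H2 and O5 form a ring of six atoms. The other product, `C=[C:7]1C[C:1]1(O)[OH:5]`, has a new ring of three carbons, closed by C1, C7 and the methylene carbon that links them, and C1 now bears two hydroxyl groups. Gas phase, electronic energies, barriers from the minimum at the reactant end of the path; the geometries come from B3LYP-D3(BJ)/def2-SVP. This step's barrier is 75.8 kcal/mol at B3LYP/def2-SVP and 75.4 kcal/mol at B3LYP-D3(BJ)/def2-SVP: it moves by -0.4 kcal/mol. Its class, 178 steps computed alike, has a median of -0.9 kcal/mol for that change, with eight of ten from -1.9 kcal/mol to 0.0 kcal/mol: this step lies inside that span. The class moves by -0.9 kcal/mol in the median, by less than its allowance; on a single step the median may help or not; the barrier at B3LYP-D3(BJ)/def2-SVP of a next step computed alike is estimated by its barrier at B3LYP/def2-SVP with the class's median added, give or take 1.0 kcal/mol: of the steps counted, eight of ten or more bear that out. For this step the sum of 75.8 kcal/mol and the median is 74.9 kcal/mol; the barrier at B3LYP-D3(BJ)/def2-SVP is 75.4 kcal/mol, 0.5 kcal/mol away, within the allowance; without the median the distance is 0.4 kcal/mol; on this step the median added makes the miss larger, not smaller. The 178 steps counted include this step.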